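Reading the groups straight off the drawing: the diene is `C[C:3](=[CH2:9])[C:5](F)=[CH2:4]`, and its two reacting carbons are the methylene ends, C4 and C9, neither of which carries a substituent. The substituents sit one atom in, on the inner carbons. C5, next to C4, bears a fluorine, and C3, next to C9, bears a methyl group. The chain runs C4, C5, C3, C9, with a double bond at each end and a single bond in the middle.

The partner is acetaldehyde, `C[CH:1]=[O:7]`. Its carbonyl carbon C1 carries a methyl group and one hydrogen, and its oxygen O7 carries no substituent.

The new bond C4-C1 forms at the fluorine side of the diene, joining a methylene end to the carbonyl carbon. The new bond C9-O7 forms at the methyl side, joining the other methylene end to the oxygen. Inside the chain, C5-C3 rises to a double bond, while C4-C5 and C3-C9 each drop to a single bond. C1-O7 drops to a single bond as well. Every atom of both molecules stays in the one product. The path taken here is the exo one, and at the transition state the reacting atoms form a ring of six atoms.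

The product is `C[C:3]1=[C:5](F)[CH2:4][C@H:1](C)[O:7][CH2:9]1`, a six-membered ring of five carbons and one oxygen. Walking round it gives O7, C9, C3, C5, C4, C1 and back to O7. The ring's double bond joins the two substituted carbons of the old diene, so the methyl group on C3 and the fluorine on C5 now sit on neighbouring alkene carbons. C4 is a ring methylene between C5 and C1, and C9 is a ring methylene between C3 and O7. The aldehyde's methyl group stays on C1, which keeps its hydrogen and is now a stereocentre next to the ring oxygen.

A card of this reaction's class is counted over 54 reactions that we have computed ourselves, each with a path that joins its two ends; each is, as drawn, a hetero-Diels-Alder reaction of a diene with a heterodienophile; all of them are computed here along the path that takes the exo approach, form pairings other than those of a cyclopentadiene, a furan, butadiene or a 1-substituted open-chain diene with an aliphatic aldehyde, and have 7 to 10 non-hydrogen atoms in all. At ωB97M-V/def2-TZVP//B3LYP-D3(BJ)/def2-SVP in the gas phase, all energies are electronic; a barrier counts from the separated molecules. From 19.9 kcal/mol to 29.4 kcal/mol run the middle eight tenths of the card's barriers; the median of all is 22.3 kcal/mol. The card's test on itself: each member is left out in turn and given the median of the others; the mean absolute error is 2.8 kcal/mol, and 52% of the estimates lie within two kcal/mol. This reaction's own estimate, made without it, is 22.3 kcal/mol. Calculated, the barrier is 27.4 kcal/mol. This barrier lies inside the span in which eight of ten of the card's barriers lie. The estimate missed by 5.1 kcal/mol, too low; that is larger than the card's mean error of 2.8 kcal/mol. At the saddle point, C4-C1: between 1.74 Å and 2.08 Å in eight of ten of the card's reactions, 1.95 Å by the card's estimate, 2.05 Å in the calculation; C9-O7: between 2.00 Å and 2.30 Å in eight of ten of the card's reactions, 2.19 Å by the card's estimate, 2.04 Å in the calculation. By how far its bonds have changed, this is a central transition state.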